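The bonds at stake in `CO[C:5]1=[CH:3][C@@H:7](c2cccnc2)[C:2]1=O>>CO[C:5](/[CH:3]=[CH:7]/c1cccnc1)=[C:2]=O` are C2-C7, C2-C5, C5-C3 and C3-C7.

The step drawn here, read from left to right, is an electrocyclic ring opening of a cyclobutenone to a vinylketene.

What is the starting molecule? It is a ring of four carbon atoms, with C2 joined to C5, C5 to C3, C3 to C7 and C7 to C2. C2 is the carbonyl carbon. C5 carries a methoxy group and is double-bonded to C3, which bears one hydrogen. C7 is a stereocentre with one hydrogen and a pyridyl group.

Which bond breaks? C2-C7 breaks, which opens the ring, and no bond forms between atoms that were unbonded in the reactant.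

What is new in the product? C2-C5 rises to a double bond, and C2 now bears C5 and its oxygen alone, as the central carbon of the ketene. C5-C3 drops to a single bond. C3-C7 rises to a double bond, drawn E, and C7 is a stereocentre no longer.

Counted from the minimum at the reactant end of the path: electronic energies, gas phase, geometries from B3LYP-D3(BJ)/def2-SVP throughout. Between B3LYP/def2-SVP and B3LYP-D3(BJ)/def2-SVP this step's barrier moves by +0.1 kcal/mol: from 23.4 kcal/mol to 23.5 kcal/mol. Its class, 96 steps computed alike, has a median of -0.6 kcal/mol for that change, with eight of ten from -1.0 kcal/mol to -0.3 kcal/mol: this step lies over the upper end of that span. What carries over to a next step computed alike is the barrier at B3LYP/def2-SVP plus the class's median, with an allowance of 0.4 kcal/mol, as an estimate of the barrier at B3LYP-D3(BJ)/def2-SVP: in the class itself that held for eight of ten or more of the steps. Left as it stands, this step's 23.4 kcal/mol at B3LYP/def2-SVP lies 0.1 kcal/mol from its barrier at B3LYP-D3(BJ)/def2-SVP; adding the median gives 22.8 kcal/mol and leaves 0.7 kcal/mol: outside the allowance; on this step the median added makes the miss larger, not smaller. This step belongs to the 96 steps counted.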